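`C[N+:3](C)([O-:5])[CH2:6]/[CH:8]=[CH:7]/c1ccc(C#N)cc1`

You have two bonds to keep in view, one to make, C7-O5, and one to break, C6-N3, and both stand in the reaction as drawn: `C[N+:3](C)([O-:5])[CH2:6]/[CH:8]=[CH:7]/c1ccc(C#N)cc1>>C[N:3](C)[O:5][C@@H:7](c1ccc(C#N)cc1)[CH:8]=[CH2:6]`. As drawn, from left to right, this step is a [2,3]-Meisenheimer rearrangement of an allylic amine oxide.

What is the reactant? Start at N3. That nitrogen carries two methyl groups, the oxygen O5 and the methylene carbon C6, four substituents in all, and it bears a formal positive charge. O5 is bonded to N3 alone and bears a formal negative charge. The two charges sit on neighbouring atoms, and the molecule as a whole is neutral. From C6 the chain runs on to C8, and C8 is joined to C7 by a double bond, drawn trans. C7 bears one hydrogen and a benzene ring, and that ring carries a cyano group at the position opposite C7.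

Which atoms react? Read along the chain: O5, N3, C6, C8, C7. O5 and C7 are its two ends, and C7-O5 forms between them. C6-N3 breaks, and C6 is then bonded to carbon and hydrogen alone. What happens to the double bond? C7-C8 drops to a single bond, and C8-C6 rises to a double bond. The bond between nitrogen and oxygen stays, and so do both methyl groups on N3.

What is new in the product? C7 is now a stereocentre, drawn with one defined configuration, and it bears O5, a hydrogen, the cyanophenyl ring and C8. C6 is a methylene end on a terminal double bond. N3 has three substituents, and neither N3 nor O5 bears a formal charge.

B3LYP-D3(BJ)/def2-SVP, gas phase, for energies, geometries and harmonic frequencies alike; in this class one molecule passes through the saddle point, and both barriers count from the reactant at its lowest located minimum. Added here is the change in zero-point energy, the energy that a molecule's vibrations keep even at absolute zero. The barrier goes from 9.7 kcal/mol in electronic energy to 8.0 kcal/mol with zero-point energy: by -1.7 kcal/mol. 33 reactions counted for the class: a median correction of -1.5 kcal/mol, four in five between -1.7 kcal/mol and -0.9 kcal/mol. Taking 1.5 kcal/mol off the electronic barrier of each of these reactions gave the one with zero-point energy to within 0.6 kcal/mol in at least four cases in five: the margin to keep. 9.7 kcal/mol less 1.5 kcal/mol leaves 8.2 kcal/mol; computed: 8.0 kcal/mol; the gap, 0.2 kcal/mol, lies inside the margin. On the same geometries the more reliable ωB97M-V/def2-TZVP gives this step an electronic barrier of 21.9 kcal/mol.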